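`[H]/N=C\[C:8](=[N:2]/[H])[CH:3](/[C:9](C)=N/[H])[NH2:1]>>[H]/N=C\[C:8]([NH2:2])(/[C:9](C)=N/[H])/[CH:3]=[N:1]/[H]` is the reaction as drawn. What happens at the transition state to the charge on the nitrogen of the central imine group, the nitrogen that ends up as an amino group?

The starting material `[H]/N=C\[C:8](=[N:2]/[H])[CH:3](/[C:9](C)=N/[H])[NH2:1]` is a short carbon chain with three imine groups and one amino group. An aldimine end is joined to a central imine carbon, and this is joined to a carbon that bears the amino group and a methyl ketimine group. In the product `[H]/N=C\[C:8]([NH2:2])(/[C:9](C)=N/[H])/[CH:3]=[N:1]/[H]` the methyl ketimine group sits on the neighbouring carbon. C8-C9 and N2-H1 form; C3-C9 and N1-H1 break. The reacting atoms form a ring of six atoms at the transition state.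

In e, and in the order reactant end of the path, transition state, product end, the named atoms bear these IAO charges, at B3LYP-D3(BJ)/def2-SVP: C9 0.18, 0.17, 0.20; C3 -0.03, 0.05, 0.06; N1 -0.55, -0.39, -0.42; H1 0.25, 0.28, 0.25; N2 -0.42, -0.69, -0.57; C8 0.15, 0.09, 0.06.

N2 is the nitrogen of the central imine group in the starting material and the nitrogen of the amino group in the product; its carbon, C8, also bears the aldimine end. The calculation finds that N2 is more negative at the transition state than at either end of the path: by 0.27 e than at the reactant end, by 0.12 e than at the product end.

N1 is the opposite case in the drawing: the amino nitrogen on C3 at the start, the nitrogen of a new aldimine group in the product. For this atom, on the way to the transition state N1 has become more positive by 0.16 e: the largest such shift among the named atoms.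

Across the six named atoms of the ring, signs left aside, there is more charge on the named atoms at the transition state than at the reactant end of the path or at the product end.

The Wiberg bond orders (IAO basis, at B3LYP-D3(BJ)/def2-SVP) of the bonds that change, at the same three places in the same order: C8-C9 0.02, 0.56, 0.94; N2-H1 0.02, 0.15, 0.88; C3-C9 0.93, 0.24, 0.01; N1-H1 0.90, 0.74, 0.04; C3-N1 1.04, 1.48, 1.97; C8-N2 1.89, 1.34, 1.03.

C9 is the carbon of the methyl ketimine group, the group that changes its place on the chain, and H1 is the hydrogen that goes from the amino nitrogen to the imine nitrogen. By the computed bond orders, of the bonds that form or break, C3-C9, which breaks, has come furthest at the transition state, 75% of its change in bond order, and N2-H1, which forms, least, 15%.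

As for where the two nitrogen atoms sit with regard to these two bonds, N2 is an end of N2-H1, the bond that has come least far; N1 is an end of neither C3-C9 nor N2-H1.

For this move of the ketimine group and of H1 in the same step, the calculation gives a 55.7 kcal/mol barrier in electronic energy above the minimum at the reactant end of the path at ωB97M-V/def2-TZVP//B3LYP-D3(BJ)/def2-SVP in the gas phase.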